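I start with the ring. At the saddle point the reacting atoms form a ring of seven atoms, and I want to see what runs around it. The two molecules are `C[O:11][CH2:9][CH:3]=[O:5]` and `[OH:7][N:8]=[O:1]`. The product is `C[O:11][CH:3]([OH:5])[CH2:9][N+:8]([O-:1])=[O:7]`.

I go through the bonds one at a time. C9-N8 forms: the nitrogen ends up on the methylene carbon. C9-O11 breaks, and the methoxy oxygen leaves that carbon. C3-O11 forms, and the methoxy group now sits on the former carbonyl carbon. O7-H7 breaks. O5-H7 forms, which gives the carbonyl oxygen its hydrogen. C3-O5 drops to a single bond. As drawn, N8-O7 rises to a double bond and N8-O1 drops to a single bond. That makes three bonds formed and two broken in the same step. The methoxy group has moved over by one carbon, the hydrogen has changed its oxygen, and the nitrogen is part of a nitro group as drawn.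

Now the questions. How high is the barrier for this step? And how much does that number move when the level is changed while the structures stay as they were optimised?

I fix the convention: unless something else is named, an energy here is an electronic energy at B3LYP-D3(BJ)/def2-SVP in the gas phase, and a barrier is counted from the separated molecules.

For the geometry's own level and the two single-point levels I note that with the saddle point and the minima on both sides kept as optimised at B3LYP-D3(BJ)/def2-SVP, the barrier in electronic energy above the separated molecules in the gas phase comes to 35.6 kcal/mol at B3LYP-D3(BJ)/def2-SVP, 39.3 kcal/mol at B3LYP/def2-SVP and 43.4 kcal/mol at M06-2X/def2-TZVP.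

What does the dispersion term do here? I write down that at B3LYP-D3(BJ)/def2-SVP, in electronic energy, the D3(BJ) dispersion term lowers the barrier, counted from the separated molecules, by 3.7 kcal/mol.

Then the other level, with its own name. For this saddle point, in electronic energy in the gas phase, the change from B3LYP-D3(BJ)/def2-SVP to M06-2X/def2-TZVP//B3LYP-D3(BJ)/def2-SVP raises the barrier, counted from the separated molecules, by 7.8 kcal/mol.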